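`O=[N+]([O-])[C:3]1=[C:2](C(F)(F)F)[C@@H:1]2[CH:5]=[CH:11][C@@:8]1(Cl)[CH2:10][CH2:6]2>>O=[N+]([O-])[c:3]1[c:8](Cl)[cH:11][cH:5][cH:1][c:2]1C(F)(F)F.[CH2:6]=[CH2:10]`

`C[C@:8]12[CH:11]=[CH:5][C@H:1]([CH2:6][CH2:10]1)[C:2](C(F)(F)F)=[C:3]2[N+](=O)[O-]>>C[c:8]1[cH:11][cH:5][cH:1][c:2](C(F)(F)F)[c:3]1[N+](=O)[O-].[CH2:6]=[CH2:10]`

The two reactions shown share their class: either one, taken from left to right as drawn, is a retro-Diels-Alder loss of an alkene from a bicyclooctadiene to an arene.

Both the chloro member and the methyl member start from the same carbon frame: a six-membered ring of C1, C2, C3, C8, C11 and C5, spanned between C1 and C8 by a two-carbon bridge of C6 and C10. In both, the ring has two double bonds, C2-C3 and C11-C5, with a trifluoromethyl group on C2 and a nitro group on C3. The right-hand side of each reaction holds two molecules: a substituted arene and ethene, which is made of C6 and C10. The bonds that are gone are the same in both reactions: C8-C10 and C1-C6 break. C6-C10 rises to a double bond. In the six-membered ring, C8-C11, C8-C3, C5-C1 and C1-C2 gain double-bond character, while C11-C5 and C2-C3, drawn double on the left, become bonds of the arene ring. No bond joins two atoms that were unbonded on the left.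

The one group that is changed stands on C8: a chlorine atom in the chloro member, a methyl group in the methyl member. On the left-hand side C8 is a bridgehead bonded to C3, C11 and C10, so the group is on an atom whose bond breaks. On the right-hand side the group is on C8 as a carbon of the arene, next to C3 with its nitro group. C1 lies across the six-membered ring from C8, which puts the group further off from C1-C6. The ethene carries neither group.

The structures of reactants and products were optimised once, at B3LYP-D3(BJ)/def2-SVP, and both levels use them; right-hand side less left-hand side, taken between the separate, relaxed molecules of the two sides: that is either member's reaction energy; the four reaction energies are electronic energies, computed for the gas phase; reaction energies are ranked with their signs, the more negative being the lower, and not ranked at 1.0 kcal/mol or less apart.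

At B3LYP-D3(BJ)/def2-SVP, 2.8 kcal/mol is computed as the reaction energy of the chloro member, 0.7 kcal/mol as that of the methyl member, so that the methyl member lies 2.1 kcal/mol lower.

The chloro member's reaction energy at ωB97M-V/def2-TZVP amounts to 6.6 kcal/mol, the methyl member's to 4.6 kcal/mol; the methyl member's reaction energy is the lower of the two, by 2.0 kcal/mol.

On paper, the methyl member's reaction forwards and the chloro member's backwards add up to an exchange, whose energy is the methyl member's reaction energy less the chloro member's.

The chloro member's reaction energy shifts by +3.8 kcal/mol between B3LYP-D3(BJ)/def2-SVP and ωB97M-V/def2-TZVP; the methyl member's shifts by +3.9 kcal/mol: the difference goes from -2.1 kcal/mol to -2.0 kcal/mol, a change of 0.1 kcal/mol.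

For this class the count runs over 130 pairs, which draw on 110 reactions: a pair's difference changes by a median of 0.3 kcal/mol, against 4.4 kcal/mol for a reaction energy alone, both as sizes; in eight pairs out of ten the change is 0.8 kcal/mol or less; ranking is possible at B3LYP-D3(BJ)/def2-SVP for 70 pairs: at ωB97M-V/def2-TZVP the ranking comes out the same in 57, opposite in none, too close to call in 13; this pair was itself counted for the class.

For one more pair from the class, the difference at ωB97M-V/def2-TZVP can be put equal to the one at B3LYP-D3(BJ)/def2-SVP, a rule that is off by 0.8 kcal/mol or less eight times out of ten; in 57 of the 70 ranked pairs the lower member stays the same; single reaction energies are shifted at least twice as much, 4.4 kcal/mol against 0.3 kcal/mol in the median; whether either level is right in itself, these counts do not say.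

This pair's own difference changes by 0.1 kcal/mol between the two settings, within the rule's 0.8 kcal/mol; the ranking is the same both times: the methyl member lies lower at B3LYP-D3(BJ)/def2-SVP and at ωB97M-V/def2-TZVP.

How often such an estimate holds was counted on some computed cases of the class; for further cases it may hold less often.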